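We begin with what the forecaster has in front of it: the structures, the bonds that change, the level and the medium, and nothing of the calculation. Let us go slowly and put the same things on our board. We write the step out in full: `Fc1ccc([C:3]#[N+:2][CH2-:1])cc1.FC(F)(F)OC[C:8]#[CH:5]>>Fc1ccc([C:3]2=[N:2][CH2:1][C:8](COC(F)(F)F)=[CH:5]2)cc1`. As drawn, from left to right, this step is a 1,3-dipolar cycloaddition of a nitrile ylide to an alkyne. Partner A is `[CH2-:1][N+:2]#[C:3]c1ccc(F)cc1`, which bears C1, N2 and C3, and partner B is `[CH:5]#[C:8]COC(F)(F)F`, which bears C5 and C8.

Now we read the drawing. C1 is the methylene end of partner A and carries the negative formal charge. N2 carries the positive formal charge, and C3 bears the fluorophenyl ring. In partner B, C5 is the terminal alkyne carbon, and C8 is the internal one, bearing the trifluoromethoxymethyl group. Two bonds form: C3-C5 and C1-C8. The product as drawn holds a five-membered ring with one nitrogen in it.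

From here we follow the forecaster's thinking. The forecaster reasoned that this dipole would be very reactive, with its largest orbital coefficient on C1, a placement that is probably mistaken, since in such a nitrile ylide the HOMO is usually largest on the nitrile carbon, C3. It reasoned that C1 would attack C8 as the main interaction, and that C3 would then capture the terminal carbon C5. The forecaster concluded that C1-C8 should be the shorter of the two forming bonds at the saddle point, and that C3-C5 should be the longer. It thought that C3-C5 would be held back because the fluorophenyl ring on C3 would have to bend out of the dipole axis. The forecaster reasoned that a reactive dipole and a strongly exothermic step should place the transition state early on the path. The forecaster argued from that reactivity to a barrier, counted from a complex that it expected to be weakly bound.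

We clear a corner of the board and turn to the calculation. The path runs in one stage, and along the path C3-C5 and C1-C8 change together. The saddle point carries a single imaginary frequency of 251i cm-1. C3-C5 makes up 35% of the stretching of the two forming bonds in the imaginary mode, and C1-C8 makes up 65% of the stretching of the two forming bonds in the imaginary mode.

Next we take the distances one at a time. The optimised structure has C3-C5 measuring 2.41 Å at the transition state. The forecast of 2.60 Å for C3-C5 is 0.19 Å longer than the calculated value. The other forming bond comes in with C1-C8 measuring 2.62 Å. The forecast of 2.25 Å for C1-C8 is 0.37 Å shorter than the calculated value. The forecast that C1-C8 would be the shorter forming bond at the saddle point does not hold. For scale we add C3-C5 measuring 1.48 Å at the product end of the path and C1-C8 measuring 1.51 Å.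

How far have the bonds come by this point? For that question, by bond order is meant the Wiberg bond order in the IAO basis, by charge the IAO charge, at B3LYP-D3(BJ)/def2-SVP. The forming pair stands at C3-C5 with a bond order of 0.22 at the transition state and C1-C8 with a bond order of 0.16. Inside the partners we find C5-C8 with a bond order of 2.65 and C1-N2 with a bond order of 1.49. C3-C5 has covered 19% of the way to its product bond order, and C1-C8 has covered 16% of the way to its product bond order. The two forming bonds have made 17% of their change in bond order on average. The calculation also assigns a synchronicity of 0.91 at the transition state. The blind forecast that the transition state would be early holds: the saddle point is early.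

What about charge between the two molecules? Partner A has given up 0.14 e of charge at the transition state, and partner B has taken up 0.14 e of charge at the transition state.

Before we write any height on the board, we fix the convention: unless something else is named, an energy here is an electronic energy with zero-point energy at ωB97M-V/def2-TZVP on geometries from B3LYP-D3(BJ)/def2-SVP in the gas phase, and a barrier is counted from the complex of the two partners. We start with what it costs to bend the partners. The electronic distortion energy of partner A at B3LYP-D3(BJ)/def2-SVP in the gas phase, 8.0 kcal/mol, is larger than that of partner B, 5.7 kcal/mol. Opposite those costs we write an electronic interaction energy of -11.2 kcal/mol between the two distorted partners at the transition state at B3LYP-D3(BJ)/def2-SVP in the gas phase.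

What does a surrounding medium do to the climb? Going from the gas phase to the SMD (solvation model based on density) continuum model of toluene at B3LYP-D3(BJ)/def2-SVP, in electronic energy, moves the barrier, counted from the separated molecules, by 0.7 kcal/mol, which counts as about the same. Going from the gas phase to the SMD (solvation model based on density) continuum model of acetonitrile at B3LYP-D3(BJ)/def2-SVP, in electronic energy, moves the barrier, counted from the separated molecules, by 0.7 kcal/mol, which counts as about the same.

Over the full path we have a reaction energy in electronic energy with zero-point energy between the minima at the two ends of the path at ωB97M-V/def2-TZVP//B3LYP-D3(BJ)/def2-SVP in the gas phase that comes to -91.3 kcal/mol. That leaves the height of the saddle point itself, across the methods we have. On the geometries optimised at B3LYP-D3(BJ)/def2-SVP, the saddle point's and those of the minima on both sides, the barrier in electronic energy with zero-point energy above the complex of the two partners in the gas phase comes to 6.2 kcal/mol at B3LYP-D3(BJ)/def2-SVP, 7.3 kcal/mol at M06-2X/6-31G(d), 5.7 kcal/mol at PBE0-D3(BJ)/def2-TZVP, 8.3 kcal/mol at ωB97X-D/def2-SVP and 8.3 kcal/mol at ωB97M-V/def2-TZVP. The blind forecast of 9.0 kcal/mol for the barrier in electronic energy with zero-point energy above the complex of the two partners at ωB97M-V/def2-TZVP//B3LYP-D3(BJ)/def2-SVP in the gas phase lies 0.7 kcal/mol over the calculated value and counts as a hit.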